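Begin at the reactant end of the path, before any bond has started to change. What do you have in front of you? The whole step stands in this one line: `CC(C)O[C@H:5]1[CH2:2][C:9](c2ccccc2)=[N:4]1>>CC(C)O/[CH:5]=[N:4]/[C:9](c1ccccc1)=[CH2:2]`. As drawn, from left to right, this step is a four-electron ring opening of a 1-azetine.

Walk round the reactant with me. Its ring holds four atoms, three carbons and one nitrogen. Start at C5. This carbon is a stereocentre as drawn; it carries one hydrogen and the oxygen of an isopropoxy group, and its two ring neighbours are C2 and N4. Go on to C2, a methylene carbon with two hydrogens, bonded in the ring to C5 and C9. Then comes C9, which bears a phenyl group and has a double bond to N4. And N4 itself? It carries no substituent: it has a double bond to C9 and a single bond to C5. Notice that C5 and C9 are not bonded to each other. C2 links them on one side of the ring and N4 on the other, so the isopropoxy group and the phenyl group stand on the two carbons that face each other across the ring.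

Now, which bonds change? Read the two sides against each other. The product is an open chain, its atoms running C5, N4, C9, C2. C2-C5 breaks, and it is the one bond that is lost. No new bond forms between atoms that were apart. N4-C5 rises to a double bond. C9-N4 drops to a single bond. C2-C9 rises to a double bond. Count the double bonds outside the phenyl group: one on the left, two on the right.

Where do the groups end up? The isopropoxy group stays on C5, which keeps its hydrogen and is a stereocentre no longer. The phenyl group stays on C9, now the middle carbon of a chain end, and C2 has become a terminal methylene. Every atom of the reactant is present in the product, so the two are isomers.

At B3LYP-D3(BJ)/def2-SVP in the gas phase: electronic energies, counted from the minimum at the reactant end of the path; a bond's progress is the share made of its change in Wiberg bond order between the path's two ends. The step has a barrier of 20.2 kcal/mol and a reaction energy of -14.7 kcal/mol. The saddle point has C2-C5 at 2.05 Å (bond order 0.53). The breaking bond has come 47% of its way at the saddle point; the 284 steps of its class computed alike show a median of 46%, eight of ten between 44% and 50%: this step lies inside that span. Halved at the median of their reaction energies, -6.2 kcal/mol, these steps show a median of 45% at the saddle points of the more downhill half and of 47% in the other half: in this class the bonds have come less far at the saddle points of the more downhill steps; this step is of the more downhill half. Three classes, computed alike and ordered by their median reaction energies, each with that median and, behind it, the median of how far the bonds have come at its saddle points: 46 steps of the kind a 1,3-dipolar cycloaddition of a nitrile ylide to an alkyne: -91.5 kcal/mol, 16%; 45 steps of the kind a 1,3-dipolar cycloaddition of an azimine to an alkene: -26.9 kcal/mol, 39%; this step's own class, 284 steps: -6.2 kcal/mol, 46%. Eight of ten or more of the steps of this step's class keep within 4 points of its median; allow for as much on a next step of the class; less far the more downhill that next step is.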